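We have one starting structure on the board, `CO[C:7](=[CH2:1])[O:3][CH2:8]/[CH:2]=[CH:9]/c1ccc(Cl)cc1`, and two paths leading away from it. What differs between them is the name of a shape: one path is called boat, the other chair. The bonds that change are drawn alike for both, and the reaction reads `CO[C:7](=[CH2:1])[O:3][CH2:8]/[CH:2]=[CH:9]/c1ccc(Cl)cc1>>CO[C:7]([CH2:1][C@H:9](c1ccc(Cl)cc1)[CH:2]=[CH2:8])=[O:3]`.

Let us walk along the chain atom by atom. C1 is the methylene end of a carbon-carbon double bond, and C7, at the other end of that double bond, carries a methoxy group and O3. O3 is joined to C8, and C8 is joined to C2. C2 is double-bonded to C9, and C9 holds the chlorophenyl ring. Counting along this chain gives us six atoms: C1, C7, O3, C8, C2 and C9.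

Now we join the two ends of the chain and open its middle. C1-C9 forms, and O3-C8 breaks. C7-O3 rises to a double bond, C8-C2 gains double-bond character, and both C1-C7 and C2-C9 drop to single bonds. On the product side, `[CH2:8]=[CH:2][C@H:9]([CH2:1][C:7](=[O:3])OC)c1ccc(Cl)cc1`, C7 belongs to the ester group, C8 is the methylene end of a new vinyl group, and C9 is a stereocentre bearing the chlorophenyl ring, that vinyl group and the chain to the ester.

At the transition state the reacting atoms form a ring of six atoms on each path. On the boat path they lie roughly as in the boat form of cyclohexane, and on the chair path roughly as in its chair form.

Two conventions go on the board before we ask anything of the calculation. For the energies, the level is ωB97M-V/def2-TZVP//B3LYP-D3(BJ)/def2-SVP in the gas phase, the energies are given in electronic energy and a barrier is counted from the reactant at its lowest located minimum, unless something else is named. For the bonds, the charges are IAO charges and the bond orders are of Wiberg's kind, in the IAO basis, at B3LYP-D3(BJ)/def2-SVP.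

Here are our questions. Where on its path does each saddle point stand? How high is each one? Is the breaking bond or the forming bond further on at each saddle point? And what, beyond the shape word, tells the two saddle points apart?

We begin with the position along the path. In the calculation, the transition state is early in both paths.

Next we turn to the heights of the two saddle points. Computed side by side, from the boat path to the chair path the barrier in electronic energy above the reactant at its lowest located minimum at ωB97M-V/def2-TZVP//B3LYP-D3(BJ)/def2-SVP in the gas phase goes down by 1.4 kcal/mol, from 25.9 kcal/mol to 24.5 kcal/mol. On these energies, the chair path is favoured over the boat path, of the paths computed.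

What, then, do we find when we lay one saddle point over the other? Set side by side, the two paths are about the same in the share of its change in bond order that C1-C9 has made, the share of its change in bond order that O3-C8 has made, the charge on C1, the charge on O3, the charge on C8 and the charge on C9, all at the transition state.

We can still ask about the pair of drawn bonds within each path, starting with the boat. Here at the boat transition state, O3-C8 is further along than C1-C9. We ask the same of the chair. Here at the chair transition state, C1-C9 is less advanced than O3-C8.

Now we look at the far end of each path, where the drawn product is the same. For the two paths, the reaction energy in electronic energy between the reactant and the product, each at its lowest located minimum at ωB97M-V/def2-TZVP//B3LYP-D3(BJ)/def2-SVP in the gas phase on the boat path, -34.0 kcal/mol, and that on the chair path, -34.0 kcal/mol, are about the same.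

We take the barriers once more, now with the method that gave us the geometries. In that comparison, the barrier in electronic energy above the reactant at its lowest located minimum at B3LYP-D3(BJ)/def2-SVP in the gas phase on the boat path, 20.4 kcal/mol, and that on the chair path, 19.4 kcal/mol, are about the same.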